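`C[C:7]1=[CH:8][CH2:6][C:4](c2cccc(F)c2)=[CH:10][CH2:3]1`

The six-membered ring of the reactant carries a methyl group on C7 and a fluorophenyl group on C4, in the reaction `C[C:7]1=[CH:8][CH2:6][C:4](c2cccc(F)c2)=[CH:10][CH2:3]1>>C[c:7]1[cH:8][cH:6][c:4](-c2cccc(F)c2)[cH:10][cH:3]1.[H][H]`. As drawn, from left to right, this step is a loss of dihydrogen from a cyclohexa-1,4-diene to an arene. On the fluorophenyl group, the fluorine stands meta to the carbon joined to C4, and C7 and C4 stand para to each other. The reacting carbons are C6 and C3, the two methylene carbons of the ring, and each bears two hydrogens, of which one is lost: H6 on C6 and H3 on C3. C6 lies between C4, with its fluorophenyl group, and C8, which bears a hydrogen. C3 lies between C7, with its methyl group, and C10, which bears a hydrogen. The H6-C6 and C3-H3 bonds break, and the H6-H3 bond forms, giving the dihydrogen molecule. C6-C8, C6-C4, C7-C3 and C3-C10 gain double-bond character. C8-C7 and C10-C4, double in the reactant, are drawn in the product as ring bonds of the arene, a biaryl. Barriers are told in electronic energy, at B3LYP-D3(BJ)/def2-SVP; as its zero a barrier has the reactant at its lowest located minimum; the structures are the gas-phase ones throughout, and a solvent model is laid on them in single-point calculations. In the gas phase this step's barrier is 46.5 kcal/mol; in a conductor-like polarizable continuum model of acetonitrile it is 46.2 kcal/mol: the change of medium shifts the barrier by -0.3 kcal/mol. Taking the 117 counted steps of the class together, the barrier shifts by a median of -0.3 kcal/mol, in eight of ten steps by -0.5 kcal/mol to -0.1 kcal/mol; this step belongs to those counted and lies within that span. Turning to a further step of this class, take 0.3 kcal/mol off the value in the gas phase, and the result estimates that step's barrier in the conductor-like model of acetonitrile, in most cases within 0.2 kcal/mol (so far does the span reach from its median); what the margin covers is the shift's spread among the counted steps, not a model's error; at 0.2 kcal/mol the margin is over half of the median's 0.3 kcal/mol: the rule says which way the barrier shifts rather than how far. Put to this step, the rule gives 46.5 kcal/mol less 0.3 kcal/mol, or 46.2 kcal/mol: to the tenth the barrier computed in the conductor-like model of acetonitrile; without the 0.3 kcal/mol of the rule the gap is 0.3 kcal/mol.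

How often such an estimate holds was counted on some computed cases of the class; for further cases it may hold less often.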